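`[H]/[N:7]=[CH:6]\O.O=[CH:3][OH:2]`

Which bonds around N7, C3, C6 and O2 have to be made and broken in `[H]/[N:7]=[CH:6]\O.O=[CH:3][OH:2]>>O=[CH:3][NH:7][CH:6](O)[OH:2]`? Sorted by what happens to the bonds, this step stands with steps that start from two molecules, from a public data set, recomputed alike, in which likewise a carbon-nitrogen bond forms, a carbon-oxygen bond forms, a carbon-oxygen bond breaks and a carbon-nitrogen double bond becomes a single bond. Membership goes by the changing bonds and by which of them share an atom, not by what else the molecules bear; the largest member has 10 non-hydrogen atoms.

What are the two molecules? One is formimidic acid: C6 carries one hydrogen and a hydroxyl group and is double-bonded to N7, which carries one hydrogen. The other is formic acid: C3 carries one hydrogen and a carbonyl oxygen, and O2 is its hydroxyl oxygen, with a hydrogen of its own.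

What changes between them? C3 gives up O2 as the C3-O2 bond breaks, and the new C6-O2 bond places that oxygen on C6. The new N7-C3 bond takes its place at C3, and C6-N7 drops to a single bond.

What shape do the reacting atoms take at the saddle point? There N7, C3, O2 and C6 form a ring of four atoms.

What is new in the product? N7 now links C3 to C6 and bears one hydrogen; C3 bears its carbonyl oxygen and one hydrogen; C6 bears two hydroxyl groups and one hydrogen.

Counted from the separated molecules: electronic energies, gas phase, geometries from B3LYP-D3(BJ)/def2-SVP throughout. This step's barrier reads 42.5 kcal/mol at B3LYP-D3(BJ)/def2-SVP and 44.5 kcal/mol at ωB97M-V/def2-TZVP, a move by +2.0 kcal/mol. The 70 steps of its class computed alike show +4.3 kcal/mol in the median for that change, eight of ten between +2.3 kcal/mol and +7.9 kcal/mol: this step lies under the lower end of that span. With the median of the class added, the barrier at B3LYP-D3(BJ)/def2-SVP met the one at ωB97M-V/def2-TZVP within 3.6 kcal/mol in eight of ten or more of the counted steps; the same sum and allowance serve for a next step computed alike. This step's own barriers, 42.5 kcal/mol at B3LYP-D3(BJ)/def2-SVP and 44.5 kcal/mol at ωB97M-V/def2-TZVP, differ by 2.0 kcal/mol; the class's median added gives a sum of 46.8 kcal/mol, 2.3 kcal/mol away: within the allowance; on this step the median added makes the miss larger, not smaller; the allowance is the longer of the span's two sides from the median, so a step beyond the end nearer the median can still lie within the allowance. The 70 steps counted include this step.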